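In the reactant, `CC(C)(c1ccccc1F)[CH:1]=[O+:9][BH3-:3]`, the carbon C1 carries one hydrogen and a quaternary carbon with two methyl groups and an ortho-fluorophenyl ring; C1 is joined by a double bond to O9, and O9 is bonded to the boron B3, which bears three hydrogens, H3 among them. The product is `CC(C)(c1ccccc1F)[CH2:1][O:9][BH2:3]`. The step drawn here, read from left to right, is a hydride shift from boron to carbon in the Lewis adduct of a borane and a carbonyl compound. The carbonyl part of the reactant is an aldehyde, and its oxygen O9 carries a formal positive charge, while B3 carries a formal negative charge, so the molecule is neutral overall. The product is one neutral molecule as well, an alkoxyborane with no formal charge on any atom. The new bond is H3-C1, and the B3-H3 bond is lost. C1-O9 drops to a single bond. B3 and C1 are both attached to O9, so H3 ends on an atom two bonds away from the boron. C1 has three bonded atoms on the reactant side and four on the product side, where it is a methylene carbon. B3 has four bonded atoms on the reactant side and three on the product side, two of them hydrogens. The quaternary carbon next to C1 bears no hydrogen. The level is B3LYP-D3(BJ)/def2-SVP in the gas phase, for geometries and harmonic frequencies too; a reaction energy here is the product side's energy less the reactant side's, taken between the reactant and the product, each at its lowest located minimum; the class is one in which one molecule becomes another. A correction of +2.7 kcal/mol leads from this step's reaction energy of -38.8 kcal/mol in electronic energy to -36.1 kcal/mol with zero-point energy. The correction is a change in zero-point energy, the energy that every vibration keeps even at absolute zero: no molecule is gained or lost here, so the correction reflects stiffer or softer vibrations, not more or fewer of them. Leaving the class aside and counting all 14,077 computed steps in which one molecule becomes another, none larger than 26 non-hydrogen atoms, the corrections have their median at 0.0 kcal/mol; -0.9 kcal/mol to +1.8 kcal/mol holds four in five; a step of an unknown class can go by its electronic reaction energy alone, give or take 1.8 kcal/mol. Set apart as this class, 253 counted steps show a median correction of +2.6 kcal/mol, with +2.1 kcal/mol to +2.8 kcal/mol for four in five; this step's own correction lies inside that range. Knowing the class sharpens the estimate: add 2.6 kcal/mol to the electronic reaction energy of a further step to reach the one with zero-point energy, margin 0.5 kcal/mol (how far that range reaches from its median); what the margin covers is the correction's spread, not the error of a reaction energy. On this step the coarser rule adds nothing: -38.8 kcal/mol against -36.1 kcal/mol computed, 2.7 kcal/mol apart, outside the coarser rule's margin of 1.8 kcal/mol. The class's rule yields -38.8 kcal/mol plus 2.6 kcal/mol, that is -36.2 kcal/mol, and leaves 0.1 kcal/mol to the computed -36.1 kcal/mol: inside the class's margin of 0.5 kcal/mol; of the two the class's rule lands nearer.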